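`Clc1ccc([N+:6]([BH3-:4])=[CH2:8])cc1`

Start at N6 and ask what sits on it. You find three groups: a benzene ring with a chlorine at the para position, the boron B4 with its three hydrogens, H4 among them, and the methylene carbon C8, which carries two hydrogens of its own and is joined to N6 by a double bond. Here is the reaction as drawn: `Clc1ccc([N+:6]([BH3-:4])=[CH2:8])cc1>>Clc1ccc([N:6]([BH2:4])[CH3:8])cc1`. As drawn, from left to right, this step is a hydride shift from boron to carbon in the Lewis adduct of a borane and an imine. The step starts from the Lewis adduct of the borane and the imine, and the B-N bond stays; the saddle point and the path are computed here for that adduct alone, in the gas phase. Which formal charges do you see in the reactant? N6 has a plus and B4 has a minus. Which bonds must change? Follow H4: the B4-H4 bond breaks and the new H4-C8 bond forms, so the hydrogen ends on carbon. The C8-N6 bond drops to a single bond. What is new in the product? C8 now bears three hydrogens as a methyl group on N6, B4 bears two hydrogens, and the drawing has no formal charges. Both barriers start from the reactant at its lowest located minimum; B3LYP-D3(BJ)/def2-SVP, gas phase, is the level of geometries, harmonic frequencies and energies alike; in this class one molecule passes through the saddle point. Vibrations keep half a quantum each even at absolute zero: the zero-point energy; its change on the way to the saddle point goes into the barrier. This step's correction, -1.5 kcal/mol, is the barrier with zero-point energy, 25.1 kcal/mol, less the electronic barrier, 26.6 kcal/mol. Four in five corrections among 108 counted steps of this class fall between -1.7 kcal/mol and -0.9 kcal/mol; the median is -1.4 kcal/mol; the step told here lies inside that range. Once 1.4 kcal/mol was taken off, the electronic barrier came within the margin, 0.5 kcal/mol, of the barrier with zero-point energy in at least four of five counted steps; estimate a further step likewise. Here: 25.2 kcal/mol with the median correction, 25.1 kcal/mol by the calculation: 0.1 kcal/mol apart, inside the margin.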